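`COC(=O)c1cc[c:1](-[c:8]2[n:9][o:5][c:3](=O)[o:2]2)cn1`

A pyridine ring carries a methyl ester group on the carbon next to its ring nitrogen. A second ring stands on it as a substituent: five-membered, with two oxygens, one nitrogen and two carbons. Ring carbon C1 bears this heterocycle through C8, and C8 has N9 and O2 as its neighbours in the ring. C3 carries a carbonyl oxygen and lies between O2 and O5, and O5 is bonded to N9. The reaction as drawn is `COC(=O)c1cc[c:1](-[c:8]2[n:9][o:5][c:3](=O)[o:2]2)cn1>>COC(=O)c1cc[c:1]([N:9]=[C:8]=[O:2])cn1.O=[C:3]=[O:5]`. The step drawn here, read from left to right, is a loss of carbon dioxide from a dioxazolone to an isocyanate (the Lossen type). C1-C8, N9-O5 and C3-O2 break, and C1-N9 forms. C8-O2 rises to a double bond, and so does O5-C3. How high is the saddle point that joins these structures? And how many numbers can that one saddle point carry?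

Unless something else is named, an energy here is an electronic energy at ωB97M-V/def2-TZVP on geometries from B3LYP-D3(BJ)/def2-SVP in the gas phase, and a barrier is counted from the reactant at its lowest located minimum. The calculation finds a barrier in electronic energy above the reactant at its lowest located minimum at ωB97M-V/def2-TZVP//B3LYP-D3(BJ)/def2-SVP in the gas phase that comes to 44.9 kcal/mol. Zero-point energy brings the count to a barrier in electronic energy with zero-point energy above the reactant at its lowest located minimum at ωB97M-V/def2-TZVP//B3LYP-D3(BJ)/def2-SVP in the gas phase that comes to 41.7 kcal/mol. The enthalpy of activation is the difference in enthalpy between the saddle point and the reactant. The step then shows a barrier in enthalpy above the reactant at its lowest located minimum at ωB97M-V/def2-TZVP//B3LYP-D3(BJ)/def2-SVP in the gas phase that comes to 42.5 kcal/mol. The next kind of energy is free energy, with a barrier in free energy (harmonic, 1 atm) above the reactant at its lowest located minimum at ωB97M-V/def2-TZVP//B3LYP-D3(BJ)/def2-SVP in the gas phase that comes to 40.3 kcal/mol. A separate treatment of the low modes yields a barrier in free energy (low modes after Grimme, 1 atm) above the reactant at its lowest located minimum at ωB97M-V/def2-TZVP//B3LYP-D3(BJ)/def2-SVP in the gas phase that comes to 40.8 kcal/mol. What of the standard state? The harmonic treatment has a barrier in free energy (harmonic, 1 M) above the reactant at its lowest located minimum at ωB97M-V/def2-TZVP//B3LYP-D3(BJ)/def2-SVP in the gas phase that comes to 40.3 kcal/mol, and the low-mode treatment has a barrier in free energy (low modes after Grimme, 1 M) above the reactant at its lowest located minimum at ωB97M-V/def2-TZVP//B3LYP-D3(BJ)/def2-SVP in the gas phase that comes to 40.8 kcal/mol.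

Where does the count start? One molecule enters the step, so there are no two partners to separate. The minimum at the reactant end of the path is a starting point of its own, and from it the calculation has a barrier in electronic energy above the minimum at the reactant end of the path at ωB97M-V/def2-TZVP//B3LYP-D3(BJ)/def2-SVP in the gas phase that comes to 44.9 kcal/mol.

The path ends with a reaction energy of -42.2 kcal/mol in electronic energy between the minima at the two ends of the path at ωB97M-V/def2-TZVP//B3LYP-D3(BJ)/def2-SVP in the gas phase. The geometry method gives a reaction energy of -47.6 kcal/mol in electronic energy between the minima at the two ends of the path at B3LYP-D3(BJ)/def2-SVP in the gas phase.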